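Question: for the step `CCC[C@:8]1(c2ccccc2)[CH2:5][C:4](=O)[O:2]1>>CCC[C:8](c1ccccc1)=[CH2:5].O=[C:4]=[O:2]`, which bonds change between which labelled atoms, and how is its barrier corrected between two kinds of energy?

Answer: C8 carries a phenyl group and a propyl chain, bears no hydrogen, and is the one stereocentre of the reactant. Next to it stands C5, a methylene carbon with two hydrogens and no other substituent. C4 is the carbonyl carbon, with its double-bonded oxygen outside the ring. O2 is the ring oxygen and bears no substituent. These four atoms, C8, C5, C4 and O2, make up the four-membered ring of the reactant, and every atom in it is formally uncharged.

As drawn, from left to right, this step is a loss of carbon dioxide from a beta-lactone ([2+2] cycloreversion to an alkene).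

One molecule stands on the left, two stand on the right, and no other reagent is drawn. All four bonds of the ring change. C5-C4 breaks, which parts the carbonyl carbon from the methylene carbon. C8-O2 breaks, which parts the ring oxygen from the carbon bearing the phenyl group. These two bonds lie opposite each other in the ring, and no bond forms between atoms that were unbonded in the reactant. C5-C8 rises to a double bond. O2-C4 rises to a double bond. The phenyl group, the propyl chain and the double-bonded oxygen on C4 stay as drawn.

New on the right are two molecules. One is the alkene `[CH2:5]=[C:8](CCC)c1ccccc1`, whose C8 now bears the phenyl group and the propyl chain and is no stereocentre, and whose C5 is a terminal methylene carbon. The other is carbon dioxide, `O=[C:4]=[O:2]`, in which C4 bears two double-bonded oxygens, one of them O2.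

Both barriers count from the reactant at its lowest located minimum, at B3LYP-D3(BJ)/def2-SVP, with geometries and harmonic frequencies of that level, as an ideal gas at 298.15 K and 1 atm; in this class one molecule passes through the saddle point.

A Gibbs free energy of activation adds to the electronic barrier the changes in zero-point energy, thermal enthalpy and, times minus the temperature, entropy.

31.4 kcal/mol in electronic energy, 29.0 kcal/mol in free energy: a correction of -2.4 kcal/mol.

One molecule keeps its translation and nearly all its rotation: the entropy term alone comes to -0.8 kcal/mol.

170 reactions counted for the class: a median correction of -2.9 kcal/mol, four in five between -3.4 kcal/mol and -2.3 kcal/mol; here it lies inside that range.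

A margin of 0.6 kcal/mol around the electronic barrier less 2.9 kcal/mol took in at least four in five of these reactions: keep it for a further reaction.

What the median correction gives here, 28.5 kcal/mol, misses the computed 29.0 kcal/mol by 0.5 kcal/mol: inside the margin.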